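`C[C:9]1(C)[O:8][CH:2]=[C:6]1F>>C[C:9](C)=[C:6](F)[CH:2]=[O:8]`

`C[C:9]1(C)[O:8][CH:2]=[C:6]1c1ccccc1>>C[C:9](C)=[C:6](c1ccccc1)[CH:2]=[O:8]`

Read from left to right, both reactions drawn here are of one class: each is a four-electron ring opening of a 2H-oxete.

Both members share one ring skeleton and one breaking bond. Each reactant is a four-membered ring of one oxygen atom and three carbon atoms, with one carbon-carbon double bond in the ring. Within the ring, O8 is bonded to C2 and to C9, C2 carries one hydrogen and a double bond to C6, and C6 is bonded to C9, which bears two methyl groups. In the fluoro member and the phenyl member alike, O8-C9 breaks and the ring opens to a chain. C6-C9 rises to a double bond. O8-C2 rises to a double bond. C2-C6 drops to a single bond. One group differs: the fluoro member has a fluorine atom on C6, and the phenyl member has a phenyl ring joined to C6 through one of its carbons. C6 lies directly next to C9, one end of the breaking bond, and is itself an end of C6-C9 and of C2-C6. The two methyl groups stay on C9. Each product is an open-chain unsaturated aldehyde: C2 is the aldehyde carbon with O8 as its oxygen, and C6 bears the fluorine atom or the phenyl ring.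

The kind of energy and the medium stay the same throughout: electronic energy, in the gas phase; no lower barrier is named where the two lie within 1.0 kcal/mol; each structure is the one optimised at B3LYP-D3(BJ)/def2-SVP, whatever the level of its energy; for either member a barrier is the height above the reactant at its lowest located minimum. At B3LYP-D3(BJ)/def2-SVP, the fluoro member has a barrier of 25.7 kcal/mol and the phenyl member one of 24.5 kcal/mol; between the two lies a gap of 1.2 kcal/mol, the phenyl member being the lower. At ωB97M-V/def2-TZVP one finds a barrier of 29.6 kcal/mol for the fluoro member and of 28.2 kcal/mol for the phenyl member; between the two lies a gap of 1.4 kcal/mol, the phenyl member being the lower. The barriers move by +3.9 kcal/mol for the fluoro member and by +3.7 kcal/mol for the phenyl member between B3LYP-D3(BJ)/def2-SVP and ωB97M-V/def2-TZVP; the gap, the phenyl member's barrier less the fluoro member's, goes from -1.2 kcal/mol to -1.4 kcal/mol: a move of 0.2 kcal/mol. Over 368 counted pairs, made of 264 reactions of this class, a single barrier moves by a median of 3.5 kcal/mol, the gap of a pair by a median of 0.3 kcal/mol, signs left aside; eight of ten gaps keep within 1.5 kcal/mol; where the gap is called at B3LYP-D3(BJ)/def2-SVP, in 296 pairs, the order holds at ωB97M-V/def2-TZVP in 279, turns in none and is too close to call in 17; this pair is one of those counted. When a further pair of the class is taken up, the gap at ωB97M-V/def2-TZVP is usually found within 1.5 kcal/mol of the gap at B3LYP-D3(BJ)/def2-SVP; a single barrier is another matter: its median move, 3.5 kcal/mol, is at least twice the gap's, 0.3 kcal/mol; these numbers are on the change of level alone, not on how true either level is. With 0.2 kcal/mol, the move of this pair's gap lies within the 1.5 kcal/mol that eight of ten keep; the phenyl member has the lower barrier at B3LYP-D3(BJ)/def2-SVP and at ωB97M-V/def2-TZVP alike: the order holds.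

How often such an estimate holds was counted on some computed cases of the class; for further cases it may hold less often.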